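Look at the ring where the bonds change: at the saddle point of `FC(F)(F)[C:3]#[N+:7][O-:5].C1COC([C:2]#[N:1])O1>>FC(F)(F)[c:3]1[n:7][o:5][c:2](C2OCCO2)[n:1]1`, the reacting atoms C3, N7, O5, C2 and N1 form a ring of five atoms. As drawn, from left to right, this step is a 1,3-dipolar cycloaddition of a nitrile oxide to a cyano group.

On the left, `[O-:5][N+:7]#[C:3]C(F)(F)F` has a trifluoromethyl group on C3. That carbon is triple-bonded to N7, which bears the positive charge and carries O5 with the negative charge. Its partner, `[N:1]#[C:2]C1OCCO1`, has a cyano group, C2 triple-bonded to N1, attached to a saturated ring of three carbons and two oxygens. Two bonds must form: C3-N1 and O5-C2. In the product, `FC(F)(F)[c:3]1[n:7][o:5][c:2](C2OCCO2)[n:1]1`, the trifluoromethyl group stays on C3 and the saturated ring stays on C2.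

As a chemist who wants to make that product, I have two plain questions. How high is the barrier to closing this ring? And how far does that number differ from one level of theory to another?

The saddle point and the minima on both sides were optimised at B3LYP-D3(BJ)/def2-SVP, and every other level here is a single point on those geometries. Unless the sentence names something else, read every energy as electronic energy at B3LYP-D3(BJ)/def2-SVP in the gas phase and every barrier as measured from the separated molecules.

Start with what each single point does to the barrier. The first keeps the functional of the optimisation and swaps the basis set: from B3LYP-D3(BJ)/def2-SVP to B3LYP-D3(BJ)/6-31G(d)//B3LYP-D3(BJ)/def2-SVP the barrier, counted from the separated molecules, falls by 1.5 kcal/mol; both barriers are in electronic energy in the gas phase. The second brings in another functional: from B3LYP-D3(BJ)/def2-SVP to M06-2X/6-311+G(d,p)//B3LYP-D3(BJ)/def2-SVP the barrier, counted from the separated molecules, rises by 4.0 kcal/mol; both barriers are in electronic energy in the gas phase. The third keeps that second functional and swaps the basis set again: from B3LYP-D3(BJ)/def2-SVP to M06-2X/def2-TZVP//B3LYP-D3(BJ)/def2-SVP the barrier, counted from the separated molecules, rises by 5.7 kcal/mol; both barriers are in electronic energy in the gas phase. The fourth brings in a third functional: from B3LYP-D3(BJ)/def2-SVP to ωB97X-D/def2-TZVP//B3LYP-D3(BJ)/def2-SVP the barrier, counted from the separated molecules, rises by 5.7 kcal/mol; both barriers are in electronic energy in the gas phase.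

Now for the barriers themselves, in the same order, beginning with the level of the optimisation. That level has a 9.9 kcal/mol barrier above the separated molecules, in electronic energy at B3LYP-D3(BJ)/def2-SVP in the gas phase. The first single point gives an 8.4 kcal/mol barrier above the separated molecules, in electronic energy at B3LYP-D3(BJ)/6-31G(d)//B3LYP-D3(BJ)/def2-SVP in the gas phase. The second comes to a 13.9 kcal/mol barrier above the separated molecules, in electronic energy at M06-2X/6-311+G(d,p)//B3LYP-D3(BJ)/def2-SVP in the gas phase. The third stands at a 15.6 kcal/mol barrier above the separated molecules, in electronic energy at M06-2X/def2-TZVP//B3LYP-D3(BJ)/def2-SVP in the gas phase. The fourth has a 15.6 kcal/mol barrier above the separated molecules, in electronic energy at ωB97X-D/def2-TZVP//B3LYP-D3(BJ)/def2-SVP in the gas phase.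

What about the far end of the path, where the ring is closed and the product has relaxed? The level of the optimisation has a -60.5 kcal/mol reaction energy between the separate, relaxed molecules of the two sides, in electronic energy at B3LYP-D3(BJ)/def2-SVP in the gas phase. The first single point gives a -62.7 kcal/mol reaction energy between the separate, relaxed molecules of the two sides, in electronic energy at B3LYP-D3(BJ)/6-31G(d)//B3LYP-D3(BJ)/def2-SVP in the gas phase. The second comes to a -64.0 kcal/mol reaction energy between the separate, relaxed molecules of the two sides, in electronic energy at M06-2X/6-311+G(d,p)//B3LYP-D3(BJ)/def2-SVP in the gas phase. The third stands at a -62.3 kcal/mol reaction energy between the separate, relaxed molecules of the two sides, in electronic energy at M06-2X/def2-TZVP//B3LYP-D3(BJ)/def2-SVP in the gas phase. The fourth has a -61.7 kcal/mol reaction energy between the separate, relaxed molecules of the two sides, in electronic energy at ωB97X-D/def2-TZVP//B3LYP-D3(BJ)/def2-SVP in the gas phase.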